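The drawn structures are these: `Fc1cc(Cl)c(cc1)/[CH:7]=[CH:3]/S(=O)(=O)Cc1ccc(Nc2ncnc3ccccc23)cc1.[cH:9]1[cH:4][cH:2]o[cH:8]1>>N(c1c2c(ncn1)cccc2)c1ccc(CS(=O)([C@@H:3]2[C@H:7]([C@@H:8]3O[C@H:2]2[CH:4]=[CH:9]3)c2ccc(F)cc2Cl)=O)cc1`. On the left, the substrate has a double bond between C3 and C7. C3 bears the sulfonyl group, and C7 bears a ring substituted with chlorine and fluorine. The furan is a five-membered ring. Its oxygen is bonded to C8 and C2, and C9 and C4 lie between those two carbons. On the right, C7-C8 and C3-C2 are new bonds. The product holds a six-membered carbon ring bridged by an oxygen atom. In that product C3-C7 is a single bond and C9-C4 a double bond.

Read left to right, the step is a Diels-Alder reaction.

The forecaster was given the structures, the bonds that change, the method and the questions, and no number. The forecaster reasoned that the furan would be a reluctant partner because it would give up the stabilisation of its ring. The forecaster judged that the sulfonyl group would activate the alkene less strongly than two carbonyl groups would, since it would withdraw mainly by induction. It also expected part of the conjugation between the aryl ring and the alkene to be lost at the transition state. The forecaster argued that attractive contact between the partners would offset part of these costs, and that no entropy penalty would enter.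

The two new bonds were expected to differ. The forecaster reasoned that C7 would be the electrophilic carbon because attack there would place developing negative charge on C3, next to the sulfonyl group. It expected the largest coefficient of the acceptor orbital at C7, and it concluded that C7-C8 would run ahead. C3-C2 should lag, since C3 was thought to receive less charge-driven attraction. The forecaster assumed that the aryl group on C7 would moderate this imbalance, so the asynchrony should stay moderate.

Barriers count from the isolated molecules, in gas-phase electronic energy. A neural network potential named OrbMol v2 yielded the coordinates and energies. The potential imitates ωB97M-V/def2-TZVPD. A small network trained on related steps at the potential's target DFT level corrected geometries and energies alike. For the overall step the calculation yields a reaction energy of -17.2 kcal/mol, between the isolated, relaxed molecules of both sides. This step has a barrier of 13.3 kcal/mol. The blind forecast of 20.0 kcal/mol for the barrier came out 6.7 kcal/mol too high. One starting conformer lies behind the barrier.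

The bonds come next. The charges and the Wiberg bond orders stem from GFN2-xTB. The two new bonds show a C7-C8 bond order of 0.34 at the saddle point and a C3-C2 bond order of 0.36. The alkene bond of the substrate has a C3-C7 bond order of 1.44. Within the furan ring the computed structure has a C8-C9 bond order of 1.31, a C9-C4 bond order of 1.55 and a C4-C2 bond order of 1.30. On the charge of each partner, the substrate has taken up electron density at the transition state, and the furan has given up electron density at the saddle point. In the product the calculation gives a C7-C8 distance of 1.57 Å in the path's last minimum and C3-C2 measuring 1.57 Å in the path's last minimum.

Two distances remain. The computed structure has C7-C8 measuring 2.12 Å at the transition state. The guess of 2.08 Å for C7-C8 came out 0.04 Å too short. The other new bond shows a C3-C2 length of 2.13 Å in the transition state. The forecast of 2.30 Å for C3-C2 ended up 0.17 Å too long. The sulfonyl group on the alkene lies away from the diene (exo), and the other approach is not told here.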